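`COC(=O)[C:2](S(C)(=O)=O)=[N+:1]=[N-:5].c1coc([C:3]#[CH:6])c1`

How far does one group on C3 reach into the step that builds a five-membered ring from a diazo compound and an alkyne?

Let us draw what we have. The diazo partner is `COC(=O)[C:2](S(C)(=O)=O)=[N+:1]=[N-:5]`, and it stays the same throughout: C2 carries the ester group and the methylsulfonyl group, and N1 and N5 make up the diazo end. It meets one of two terminal alkynes, `c1coc([C:3]#[CH:6])c1` in the 2-furyl member or `N#CC[C:3]#[CH:6]` in the cyanomethyl member. On the board the 2-furyl member reads `COC(=O)[C:2](S(C)(=O)=O)=[N+:1]=[N-:5].c1coc([C:3]#[CH:6])c1>>COC(=O)[C@@:2]1(S(C)(=O)=O)[N:1]=[N:5][CH:6]=[C:3]1c1ccco1`. C2-C3 forms and N5-C6 forms, and the ring closes through C2, N1, N5, C6 and C3. C2-N1 drops to a single bond, and C3-C6 drops to a double bond.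

Now we look for the change. In the 2-furyl member a ring carbon of the furan is bonded straight to C3. In the cyanomethyl member a methylene stands between C3 and the cyano group. Either way the varied group sits on an atom that gains a bond, and the terminal carbon C6 is its direct neighbour. We have three open questions. What happens to the barrier? What happens to the two new bonds at the transition state? Where does the step end?

We begin with the energies. The level is ωB97M-V/def2-TZVP//B3LYP-D3(BJ)/def2-SVP in the gas phase and the energies are given in electronic energy, unless something else is named; a barrier is counted from the separated molecules. With the two groups side by side, from the cyanomethyl member to the 2-furyl member the barrier in electronic energy above the separated molecules at ωB97M-V/def2-TZVP//B3LYP-D3(BJ)/def2-SVP in the gas phase goes up by 3.1 kcal/mol, from 17.8 kcal/mol to 20.9 kcal/mol.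

Next we go to the transition states, one member and then the other. Bond orders are Wiberg bond orders in the IAO basis and charges are IAO charges, at B3LYP-D3(BJ)/def2-SVP. The transition state is early in both members. The varied group stands on C3. Our next question concerns the bond that C3 is making: how far has C2-C3 come in each member, and how far has its partner N5-C6 come, at the other end of the ring? What charges do the four atoms of those two bonds carry? The two members are about the same in the mean share of their change in bond order that the two forming bonds have made, the charge on C2, the charge on N5, the charge on C3 and the charge on C6, all at the transition state.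

How evenly do the two bonds change within each member? At the transition state of the cyanomethyl member, N5-C6 and C2-C3 are about equally far along. Setting the 2-furyl member beside it, the synchronicity at the transition state of the 2-furyl member, 0.90, is smaller than that at the transition state of the cyanomethyl member, 0.98.

Then we follow each member to its end. The 2-furyl member arrives at `COC(=O)[C@@:2]1(S(C)(=O)=O)[N:1]=[N:5][CH:6]=[C:3]1c1ccco1` and the cyanomethyl member arrives at `COC(=O)[C@@:2]1(S(C)(=O)=O)[N:1]=[N:5][CH:6]=[C:3]1CC#N`, each with C2 now a ring carbon that still bears the ester group and the methylsulfonyl group. Between the two sides of each reaction, the reaction energy in electronic energy between the separate, relaxed molecules of the two sides at ωB97M-V/def2-TZVP//B3LYP-D3(BJ)/def2-SVP in the gas phase for the cyanomethyl member, -50.6 kcal/mol, and that for the 2-furyl member, -50.9 kcal/mol, are about the same.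

Back to the barrier itself, the barrier in electronic energy above the separated molecules at B3LYP-D3(BJ)/def2-SVP in the gas phase for the cyanomethyl member, 9.6 kcal/mol, is lower than that for the 2-furyl member, 13.2 kcal/mol.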